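Bonds to make, reading `C=C[N:7]=[N+:5]=[N-:4].FC(F)(F)[C:6]#[C:1]C(F)(F)F>>C=C[n:7]1[n:5][n:4][c:1](C(F)(F)F)[c:6]1C(F)(F)F`: N7-C6 and N4-C1. Nothing has to break outright. C6-C1 is drawn as a triple bond on the left and as a ring bond on the right, and N7-N5 and N5-N4 are each drawn double on the left and as a ring bond on the right. All three stay in place as links of the new ring, with their order going down.

The step drawn here, read from left to right, is a 1,3-dipolar cycloaddition of an azide to an alkyne.

Now the atoms, for later me. N7 carries the vinyl group, and its double bond is drawn unchanged on both sides. N5 sits in the middle of the azide with a formal positive charge, and N4 at the open end with a formal negative one. The drawn product has no formal charges. C1 and C6 each carry a trifluoromethyl group. The two azide ends, N7 and N4, reach across to C6 and C1, so N7, N5, N4, C1 and C6 close a five-membered ring.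

The saddle point and the minima on both sides were optimised at B3LYP-D3(BJ)/def2-SVP. The other levels here are single points on those structures. What is open: how high does the saddle point stand, how far does that number differ from level to level, and what does the whole step release at each level?

Convention for these notes: unless something else is named, barriers are counted from the separated molecules and given in electronic energy, in the gas phase, at B3LYP-D3(BJ)/def2-SVP. The calculation puts the saddle point at a barrier of 8.5 kcal/mol above the separated molecules, in electronic energy at B3LYP-D3(BJ)/def2-SVP in the gas phase. For the whole step, azide and alkyne to ring, there is a -76.9 kcal/mol reaction energy between the separate, relaxed molecules of the two sides, in electronic energy at B3LYP-D3(BJ)/def2-SVP in the gas phase.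

Next by name, a change of basis set. How high is the saddle point there? On these structures it stands at a barrier of 13.2 kcal/mol above the separated molecules, in electronic energy at B3LYP-D3(BJ)/def2-TZVP//B3LYP-D3(BJ)/def2-SVP in the gas phase. The whole step comes with a -67.9 kcal/mol reaction energy between the separate, relaxed molecules of the two sides, in electronic energy at B3LYP-D3(BJ)/def2-TZVP//B3LYP-D3(BJ)/def2-SVP in the gas phase. Set against B3LYP-D3(BJ)/def2-SVP, B3LYP-D3(BJ)/def2-TZVP//B3LYP-D3(BJ)/def2-SVP raises the barrier, counted from the separated molecules, by 4.7 kcal/mol; both barriers are in electronic energy in the gas phase.

Last, a change of functional. Same question for the saddle point. Here it stands at a barrier of 8.4 kcal/mol above the separated molecules, in electronic energy at PBE0-D3(BJ)/def2-SVP//B3LYP-D3(BJ)/def2-SVP in the gas phase. The whole step comes with a -85.8 kcal/mol reaction energy between the separate, relaxed molecules of the two sides, in electronic energy at PBE0-D3(BJ)/def2-SVP//B3LYP-D3(BJ)/def2-SVP in the gas phase. Set against B3LYP-D3(BJ)/def2-SVP, PBE0-D3(BJ)/def2-SVP//B3LYP-D3(BJ)/def2-SVP moves the barrier, counted from the separated molecules, by 0.1 kcal/mol: the two values count as about the same; both barriers are in electronic energy in the gas phase.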